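Student: In `O=C1[CH2:6][O:8][C@H:3]2C[C@@H:1]12>>[O-]C1=[CH:6][O+:8]=[CH:3]C[CH2:1]1`, which bonds change, and how high is the climb?

Tutor: Let us read the drawing before any number. The reactant `O=C1[CH2:6][O:8][C@H:3]2C[C@@H:1]12` holds a cyclopropane ring joined along one edge to a five-membered ring. That edge is C3-C1. C3 bears the ring oxygen O8. C1 sits next to the carbonyl carbon. On the other side of the carbonyl group lies C6, a methylene carbon bonded to O8, and H6 is one of its hydrogens. In the product `[O-]C1=[CH:6][O+:8]=[CH:3]C[CH2:1]1`, the former H6 stands on C1, the shared edge is gone, and what remains is a single six-membered ring drawn with a negative formal charge on the former carbonyl oxygen and a positive one on O8.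

So three bonds are at stake. C6-H6 breaks. C1-H6 forms. C3-C1 breaks. The reacting atoms C1, H6, C6, O8 and C3 make up a ring of five atoms at the saddle point.

Where does H6 sit at the saddle point, and what is left of the cyclopropane edge? The calculation gives C1-H6 at 1.30 Å and C3-C1 at 1.67 Å and C6-H6 at 1.74 Å at the transition state. For reference, it gives C6-H6 at 1.09 Å in the reactant as the data set optimised it and C3-C1 at 1.50 Å.

How far has each bond come? A word on the measure: bond orders are Wiberg bond orders in the IAO basis and charges are IAO charges, at B3LYP-D3(BJ)/def2-SVP on the data set's geometries. On the two bonds to hydrogen, C6-H6 has made 80% of its change in bond order at the transition state, and C1-H6 has made 45% of its change in bond order. For the ring edge, C3-C1 has made 27% of its change in bond order. Set side by side, at the transition state, C3-C1 is less advanced than C6-H6, and C1-H6 is further along than C3-C1 at the transition state. Does the oxygen next to C3 already take part? The calculation finds a bond order of 1.07 for O8-C3 at the transition state.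

Does H6 carry charge while it sits between the two carbons? The calculation puts 0.16 e on H6 in the reactant as the data set optimised it, against 0.26 e on H6 at the transition state.

Is the saddle point closer to one side? By the calculation, the three forming and breaking bonds have made 51% of their change in bond order on average, and the saddle point is central.

Now the energies, with their convention: barriers are counted from the reactant as the data set optimised it; unless something else is named they are given in electronic energy, in the gas phase, at ωB97X-D3/def2-TZVP. The energies at ωB97X-D3/def2-TZVP are those of the data set of Grambow, Pattanaik and Green; the set checked that the motion of the imaginary mode fits the bonds that change and reports no path followed down from the saddle point; bond orders, charges and any energy named at B3LYP-D3(BJ)/def2-SVP are ours, on the data set's geometries. How high is the climb? The calculation gives a 92.2 kcal/mol barrier in electronic energy at ωB97X-D3/def2-TZVP in the gas phase (above the reactant as the data set optimised it). How do the two sides compare? It gives a reaction energy of 29.0 kcal/mol in electronic energy at ωB97X-D3/def2-TZVP in the gas phase (between the two sides as the data set optimised them). And for the way back it gives a 63.2 kcal/mol reverse barrier in electronic energy at ωB97X-D3/def2-TZVP in the gas phase (above the product as the data set optimised it).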